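The acetoxy member: `CC(=O)O[C:7]1=[CH:6][C:4](=[O:10])[C:1](=[O:9])[O:3]1>>CC(=O)O[C:7]([CH:6]=[C:4]=[O:10])=[O:3].[C-:1]#[O+:9]`. The difluoromethyl member: `FC(F)[C:7]1=[CH:6][C:4](=[O:10])[C:1](=[O:9])[O:3]1>>FC(F)[C:7]([CH:6]=[C:4]=[O:10])=[O:3].[C-:1]#[O+:9]`.

Taken from left to right as drawn, each of the two reactions is a loss of carbon monoxide from a furan-2,3-dione to an alpha-oxoketene.

The single change between the two structures is the group on C7: an acetoxy group, bound through an oxygen atom, in the acetoxy member, and a difluoromethyl group, bound through its carbon atom, in the difluoromethyl member. On the left-hand side of each reaction stands one molecule, a five-membered ring of C1, O3, C7, C6 and C4, with a double bond between C6 and C7 and with carbonyl oxygens O9 on C1 and O10 on C4. On the right-hand side stand two molecules: an open chain running from O3 through C7 and C6 to C4 and O10, and carbon monoxide, made up of C1 and O9. In both reactions O3-C1 breaks and C1-C4 breaks, and these two bonds are gone from the right-hand side. O3-C7 rises to a double bond, C4-C6 rises to a double bond, C6-C7 drops to a single bond, and C1-O9 rises to a triple bond. On the left-hand side the changed group sits on C7, a ring atom bonded to O3 and C6, and so directly on an atom whose bonds change. On the right-hand side it sits on the same atom, now the carbonyl carbon of the chain.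

A reaction energy is, for both members, the difference between the separate, relaxed molecules of the two sides, left-hand side subtracted from right-hand side; structures are not part of the comparison: reactants and products are those of B3LYP-D3(BJ)/def2-SVP, and so are the harmonic frequencies; lower means more negative or less positive, and a lower member is named only where the two differ by more than 1.0 kcal/mol; only the kind of energy changes; level and medium stay B3LYP-D3(BJ)/def2-SVP and the gas phase; zero-point correction means adding, for each molecule, the energy that its harmonic vibrations keep at absolute zero.

Taken in electronic energy, the reaction energy is 12.5 kcal/mol in the acetoxy member's case and 16.5 kcal/mol in the difluoromethyl member's, so that the acetoxy member lies 4.0 kcal/mol lower.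

In the zero-point-corrected energy the reaction energy of the acetoxy member is 8.1 kcal/mol and that of the difluoromethyl member 12.1 kcal/mol: the acetoxy member is lower in reaction energy by 4.0 kcal/mol.

The difluoromethyl member's reaction energy less the acetoxy member's equals the energy of an exchange on paper, in which the difluoromethyl member's reaction runs forwards and the acetoxy member's backwards.

As the kind of energy changes, the acetoxy member's reaction energy shifts by -4.4 kcal/mol, the difluoromethyl member's by -4.4 kcal/mol: the difference stays at +4.0 kcal/mol, the same to the tenth.

For 387 counted pairs from 281 reactions of the class, this change of the kind of energy shifts a reaction energy by 4.3 kcal/mol and the difference within a pair by 0.1 kcal/mol, median sizes; in eight pairs out of ten the difference changes by at most 0.2 kcal/mol; a lower member can be named in electronic energy in 227 pairs: in the zero-point-corrected energy the same member is lower in 222, the other in none, and the call is too close in 5; the pairs counted for the class include this pair.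

On a further pair from this class, carry the difference in electronic energy over unchanged; eight times out of ten the difference in the zero-point-corrected energy lies within 0.2 kcal/mol of that; the lower member stays the lower in 222 of 227 pairs that can be ranked; one reaction energy alone shifts by 4.3 kcal/mol in the median, at least double the 0.1 kcal/mol of a difference; the accuracy of the harmonic treatment is not what these counts test.

In this pair the difference is the same to the tenth at both settings, within the rule's 0.2 kcal/mol; the ranking is the same both times: the acetoxy member lies lower in electronic energy and in the zero-point-corrected energy.

How often such an estimate holds was counted on some computed cases of the class; for further cases it may hold less often.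

The electronic reaction energies are better taken from ωB97M-V/def2-TZVP, which on the same geometries gives +5.4 kcal/mol for the acetoxy member and +9.9 kcal/mol for the difluoromethyl member.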